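Which groups sit on or next to the reacting atoms? The step as drawn is `COC(=O)[C:8]1=[C:1](N(C)C(C)=O)[N:3](C)[C:10](=[O:5])[C:7]1=[O:9]>>COC(=O)[C:8](/[C:1](N(C)C(C)=O)=[N:3]/C)=[C:7]=[O:9].[C-:10]#[O+:5]`. As drawn, from left to right, this step is a loss of carbon monoxide from a pyrrole-2,3-dione to an imidoylketene.

What does the left side hold? The reactant is a five-membered ring of four carbons and one nitrogen. Two of the ring carbons are neighbouring carbonyl carbons: C10 with its oxygen O5, and C7 with its oxygen O9. N3, the ring nitrogen, carries a methyl group. C1, bonded to N3, carries a second nitrogen, an amide nitrogen with a methyl group and an acetyl group of its own. C8, the ring carbon next to C7, carries a methyl ester group, and C8-C1 is the double bond of the ring.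

What stands on the right of the arrow? There are two molecules. One is carbon monoxide, made up of C10 and O5. The other is an open chain, the imidoylketene, with a ketene unit of C8, C7 and O9 and an imine unit of C1 and N3.

Which bonds are gone, and which are new? N3-C10 breaks, and C10-C7 breaks. These are the two ring bonds of C10, and with them the ring is open. No new bond joins atoms that were apart in the reactant.

What becomes of the bonds that remain? N3-C1 rises to a double bond. C7-C8 rises to a double bond. C8-C1 drops to a single bond. C10-O5, drawn double in the ring, is drawn triple in carbon monoxide.

Throughout this class one molecule becomes two; the geometries, the harmonic frequencies and the energies all come from one level, B3LYP-D3(BJ)/def2-SVP in the gas phase; a reaction energy here is the product side's energy less the reactant side's, taken between the separate, relaxed molecules of the two sides. A correction of -5.1 kcal/mol leads from this step's reaction energy of 37.0 kcal/mol in electronic energy to 31.9 kcal/mol with zero-point energy.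

Zero-point energy is what vibrations hold even at absolute zero; where one molecule splits, some of its vibrations turn into translation and rotation of the two parts, which takes from the product side's zero-point energy. Over all 8,144 computed steps in which one molecule becomes two, whatever their class, none larger than 24 non-hydrogen atoms, the median of the corrections is -3.8 kcal/mol and four in five fall between -5.0 kcal/mol and -2.4 kcal/mol; for any such step of a class not counted here: take 3.8 kcal/mol off its electronic reaction energy; margin 1.4 kcal/mol.

Within the class, over 226 counted steps, the correction has its median at -4.8 kcal/mol; -5.1 kcal/mol to -4.6 kcal/mol holds four of five; the step told here stands at the lower end of that range. To estimate the reaction energy with zero-point energy of a further step of this class, take 4.8 kcal/mol off its electronic reaction energy and allow 0.3 kcal/mol, that range's farthest reach from its median; a margin here is on the correction alone, not on the reaction energy's own accuracy.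

For this step the coarser estimate is 33.2 kcal/mol, the computed value 31.9 kcal/mol: 1.3 kcal/mol away, inside the coarser rule's margin of 1.4 kcal/mol. The class's rule yields 37.0 kcal/mol less 4.8 kcal/mol, that is 32.2 kcal/mol, and leaves 0.3 kcal/mol to the computed 31.9 kcal/mol: inside the class's margin of 0.3 kcal/mol; here the class's rule comes nearer. On the same geometries the more reliable ωB97M-V/def2-TZVP gives this step an electronic reaction energy of +27.5 kcal/mol.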